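Which bonds change in the step `C/[N:8]=[CH:1]/C.C[C:3](=O)[NH2:4]>>C[N:8]([C:3](C)=O)[CH:1](C)[NH2:4]`, and what does its barrier say for a further step of its class? The imine `C/[CH:1]=[N:8]/C` has a carbon-nitrogen double bond between C1 and N8: C1 bears a methyl group and one hydrogen, and N8 bears a methyl group. The partner `C[C:3]([NH2:4])=O` is acetamide: C3 bears a methyl group and a carbonyl oxygen and is singly bonded to N4, the nitrogen of an amino group. A class here gathers steps in which the same bonds change; in this step two carbon-nitrogen bonds form, a carbon-nitrogen bond breaks and a carbon-nitrogen double bond becomes a single bond; its fellow members are steps that start from two molecules, from a public data set, recomputed here. The sorting looks at the changing bonds and at which of them share an atom, at nothing beyond in the molecules; the members hold up to 10 non-hydrogen atoms. The imine carbon C1 takes up the amide nitrogen N4, and the new bond C1-N4 forms. The imine nitrogen N8 takes up the carbonyl carbon C3, and the new bond N8-C3 forms. C3-N4, the bond that joins the acetyl group and the amino group in the amide, breaks. C1-N8 drops to a single bond. At the saddle point the reacting atoms C1, N4, C3 and N8 form a ring of four atoms. The product `C[C:3](=O)[N:8](C)[CH:1](C)[NH2:4]` is one molecule: N8 now bears the acetyl group as well as C1 and its methyl group, and C1 now bears two nitrogen atoms, N4 of the amino group and N8 of the new amide. The two barriers told here count from the separated molecules; in this class two molecules meet at the saddle point; all at B3LYP-D3(BJ)/def2-SVP, geometries and harmonic frequencies too, as ideal gases at 298.15 K and 1 atm each. A free energy of activation holds more than the electronic barrier: the changes in zero-point energy and thermal enthalpy, and the entropy change times minus the temperature. This step's barrier goes from 48.6 kcal/mol in electronic energy to 64.7 kcal/mol in free energy: by +16.1 kcal/mol. At the saddle point the two partners travel and tumble as one body; the free motion that is lost shows in the entropy term, +15.8 kcal/mol by itself. 102 steps counted for the class: a median correction of +13.9 kcal/mol, four in five between +12.0 kcal/mol and +15.1 kcal/mol; this step's correction lies over that range. An estimate for a further step of the class: its electronic barrier and 13.9 kcal/mol on top, give or take 1.9 kcal/mol; at least four counted steps in five bear that out. Applied here the rule yields 62.5 kcal/mol, the calculation 64.7 kcal/mol; that leaves 2.2 kcal/mol, which is outside the margin.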